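`C=C/[CH:3]=[N+:9](/C)[O-:6].FC(F)[C:2]#[CH:8]>>C=C[C@H:3]1[N:9](C)[O:6][CH:8]=[C:2]1C(F)F`

`C/[N+:9]([O-:6])=[CH:3]/C1CC1.FC(F)[C:2]#[CH:8]>>C[N:9]1[O:6][CH:8]=[C:2](C(F)F)[C@@H:3]1C1CC1`

The pair shown is made of two reactions of a single class: from left to right as drawn, a 1,3-dipolar cycloaddition of a nitrone to an alkyne each time.

Both the vinyl member and the cyclopropyl member use the same terminal alkyne, with a difluoromethyl group on C2 and a hydrogen on C8. On the left-hand side of each reaction stand two separate molecules: that alkyne and a nitrone, in which C3 is double-bonded to N9, N9 carries a positive charge and O6 a negative one. On the right-hand side stands one molecule, built around a five-membered ring of C3, N9, O6, C8 and C2, with those two formal charges gone. The ring has two bonds that the left-hand side lacks: C3-C2 forms, and O6-C8 forms. C3-N9 drops to a single bond, and C2-C8, a triple bond on the left-hand side, is a double bond in the ring. No atom leaves either reaction. The one group that is changed stands on C3: a vinyl group in the vinyl member, a cyclopropyl group in the cyclopropyl member. C3 is an atom whose bonds change, so the group sits directly on such an atom on both sides: at the carbon end of the nitrone on the left-hand side, and on the ring carbon bonded to N9 and C2 on the right-hand side.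

The level B3LYP-D3(BJ)/def2-SVP and electronic energy are common to the four reaction energies; a reaction energy is, for both members, the difference between the separate, relaxed molecules of the two sides, left-hand side subtracted from right-hand side; which member has the lower, that is the more negative, reaction energy is said only for differences above 1.0 kcal/mol; reactants and products keep their gas-phase structures, and the solvent model is applied to these in a single-point calculation.

For the reaction energy in the gas phase the calculation returns -49.0 kcal/mol for the vinyl member and -55.6 kcal/mol for the cyclopropyl member; the difference comes to 6.6 kcal/mol, and the lower value belongs to the cyclopropyl member.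

In a conductor-like polarizable continuum model of acetonitrile the vinyl member shows a reaction energy of -43.4 kcal/mol, the cyclopropyl member one of -49.2 kcal/mol: a difference of 5.8 kcal/mol, and the cyclopropyl member lies lower.

On paper, the cyclopropyl member's reaction forwards and the vinyl member's backwards add up to an exchange, whose energy is the cyclopropyl member's reaction energy less the vinyl member's.

The step from the gas phase to the conductor-like model of acetonitrile changes the reaction energy of the vinyl member by +5.6 kcal/mol and that of the cyclopropyl member by +6.4 kcal/mol; that takes the difference from -6.6 kcal/mol to -5.8 kcal/mol: a change of 0.8 kcal/mol.

The count for this class covers 301 pairs built from 307 reactions: 0.4 kcal/mol is the median size of a difference's change, 5.4 kcal/mol that of a reaction energy's shift; in eight pairs out of ten the change is 1.0 kcal/mol or less; 193 pairs can be ranked in the gas phase, and in the conductor-like model of acetonitrile the ranking is unchanged in 174, reversed in none and lost, as too close, in 19; this pair was itself counted.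

For a pair of the class that was not counted, no correction is applied: the difference in the gas phase is taken over in the conductor-like model of acetonitrile, and eight times out of ten that misses by 1.0 kcal/mol or less; the lower member stays the lower in 174 of 193 pairs that can be ranked; single reaction energies are shifted at least twice as much, 5.4 kcal/mol against 0.4 kcal/mol in the median; the accuracy of the continuum model is not what these counts test.

This pair: a change of 0.8 kcal/mol in the difference, within the 1.0 kcal/mol that covers eight pairs in ten; in the gas phase as in the conductor-like model of acetonitrile, the lower reaction energy belongs to the cyclopropyl member.

How often such an estimate holds was counted on some computed cases of the class; for further cases it may hold less often.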